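`C[Se@:2](=[O:9])[CH2:5][CH2:8]c1cccc(F)c1`

Se2 carries a methyl group, the oxygen O9 and the methylene carbon C5. C5 is joined to C8, which holds H8 and an aryl ring with a fluorine in the meta position. The step as drawn is `C[Se@:2](=[O:9])[CH2:5][CH2:8]c1cccc(F)c1>>C[Se:2][OH:9].Fc1cccc([CH:8]=[CH2:5])c1`.

As drawn, from left to right, this step is a selenoxide syn elimination.

The H8-O9 bond forms, and H8-C8 and C5-Se2 break. C8-C5 rises to a double bond. The two products are `C[Se]O` and `C=Cc1cccc(F)c1`.

From these structures, the forecaster expected the aryl ring on C8 to help the new double bond, both at the transition state and in the product. It reasoned that the meta fluorine should make the transfer of H8 to O9 a little easier, with a small effect on the barrier. It thought that the weak, polar selenium-oxygen bond should keep the climb easy. The forecaster judged that selenium should tolerate its lowered oxidation state in the product. For the overall energy, the forecaster reasoned that a strong oxygen-hydrogen bond and the conjugated alkene should offset the selenium-oxygen bond losing its double-bond character. It expected the step to run downhill in electronic energy.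

The height of the climb comes first. Unless something else is named, an energy here is an electronic energy at ωB97M-V/def2-TZVP on geometries from B3LYP-D3(BJ)/def2-SVP in the gas phase, and a barrier is counted from the reactant at its lowest located minimum. The calculation gives a 24.6 kcal/mol barrier in electronic energy above the reactant at its lowest located minimum at ωB97M-V/def2-TZVP//B3LYP-D3(BJ)/def2-SVP in the gas phase. The blind forecast of 22.0 kcal/mol for the barrier in electronic energy above the reactant at its lowest located minimum at ωB97M-V/def2-TZVP//B3LYP-D3(BJ)/def2-SVP in the gas phase lies 2.6 kcal/mol under the calculated value.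

From where can that climb be counted? The minimum at the reactant end of the path is a starting point of its own, and from it the count comes to a 24.6 kcal/mol barrier in electronic energy above the minimum at the reactant end of the path at ωB97M-V/def2-TZVP//B3LYP-D3(BJ)/def2-SVP in the gas phase.

Now keep the geometries and change the method. The barrier in electronic energy above the reactant at its lowest located minimum in the gas phase, always with the saddle point and the minima on both sides as optimised at B3LYP-D3(BJ)/def2-SVP, comes to 18.3 kcal/mol at B3LYP-D3(BJ)/def2-SVP, 21.0 kcal/mol at B3LYP-D3(BJ)/6-31G(d), 25.0 kcal/mol at ωB97X-D/def2-TZVP and 24.6 kcal/mol at ωB97M-V/def2-TZVP. Going from B3LYP-D3(BJ)/def2-SVP to B3LYP-D3(BJ)/6-31G(d)//B3LYP-D3(BJ)/def2-SVP, in electronic energy in the gas phase, raises the barrier, counted from the reactant at its lowest located minimum, by 2.7 kcal/mol. In a second case, going from B3LYP-D3(BJ)/def2-SVP to ωB97X-D/def2-TZVP//B3LYP-D3(BJ)/def2-SVP, in electronic energy in the gas phase, raises the barrier, counted from the reactant at its lowest located minimum, by 6.7 kcal/mol.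

What remains is where the step leads. The path ends on a reaction energy of -3.4 kcal/mol in electronic energy between the minima at the two ends of the path at ωB97M-V/def2-TZVP//B3LYP-D3(BJ)/def2-SVP in the gas phase. The starting method shows a reaction energy of -6.3 kcal/mol in electronic energy between the minima at the two ends of the path at B3LYP-D3(BJ)/def2-SVP in the gas phase. The calculation also has a reaction energy of 2.0 kcal/mol in electronic energy between the separate, relaxed molecules of the two sides at ωB97M-V/def2-TZVP//B3LYP-D3(BJ)/def2-SVP in the gas phase. The blind forecast of -4.0 kcal/mol for the reaction energy in electronic energy between the separate, relaxed molecules of the two sides at ωB97M-V/def2-TZVP//B3LYP-D3(BJ)/def2-SVP in the gas phase lies 6.0 kcal/mol under the calculated value.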